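One group separates these two reactions. The alkene `CO/[CH:3]=[CH:5]\C` carries a methoxy group on C3, the alkene `C/[CH:5]=[CH:3]\OC(F)(F)F` carries a trifluoromethoxy group on C3, and the other reactant, `CC(C)/[CH:8]=[S+:6]/[O-:1]`, is common to both. Drawn in full, the methoxy member is `CC(C)/[CH:8]=[S+:6]/[O-:1].CO/[CH:3]=[CH:5]\C>>CO[C@@H:3]1[C@@H:8](C(C)C)[S:6][O:1][C@@H:5]1C`, and the trifluoromethoxy member is `CC(C)/[CH:8]=[S+:6]/[O-:1].C/[CH:5]=[CH:3]\OC(F)(F)F>>CC(C)[C@@H:8]1[S:6][O:1][C@@H:5](C)[C@H:3]1OC(F)(F)F`. Two bonds form, C8-C3 and O1-C5, and the product holds a ring of five atoms: C3, C8, S6, O1 and C5. C3-C5 and C8-S6 each drop to a single bond. The changed group stands directly on C3, an atom that gains a bond in this step.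

The drawing settles none of what has to be known. How high is the barrier in each member? How long is each new bond at the saddle point? What charge sits on C3 there?

A barrier needs its terms fixed first: unless the sentence names something else, read every energy as electronic energy at ωB97M-V/def2-TZVP on geometries from B3LYP-D3(BJ)/def2-SVP in the gas phase and every barrier as measured from the separated molecules. For this change of group, from the methoxy member to the trifluoromethoxy member the barrier in electronic energy above the separated molecules at ωB97M-V/def2-TZVP//B3LYP-D3(BJ)/def2-SVP in the gas phase goes down by 1.8 kcal/mol, from 22.1 kcal/mol to 20.3 kcal/mol.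

That is one number for the whole step, and a sceptic wants to look inside it. Start at the atom that carries the change: how long is C8-C3? The optimised structures have C8-C3 at 2.16 Å at the transition state of the methoxy member and C8-C3 at 2.19 Å at the transition state of the trifluoromethoxy member. Then the bond at the other alkene carbon: how long is O1-C5? The calculation shows O1-C5 at 2.19 Å at the transition state of the methoxy member and O1-C5 at 2.16 Å at the transition state of the trifluoromethoxy member.

Lengths say where the atoms are. What of the electrons? The terms come first here too: by bond order is meant the Wiberg bond order in the IAO basis, by charge the IAO charge, at B3LYP-D3(BJ)/def2-SVP. On the atom with the changed group, the charge on C3 at the transition state of the trifluoromethoxy member, -0.01 e, is more negative than that at the transition state of the methoxy member, 0.02 e. And on the remaining reacting atoms? The two members are about the same in the charge on C8, the charge on O1 and the charge on C5, all at the transition state.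

How far along the path do these saddle points stand? The transition state is early in both members.

Where does the step end, once the ring is closed? The reaction energy in electronic energy between the separate, relaxed molecules of the two sides at ωB97M-V/def2-TZVP//B3LYP-D3(BJ)/def2-SVP in the gas phase for the methoxy member, -34.7 kcal/mol, is higher than that for the trifluoromethoxy member, -36.3 kcal/mol.

One check remains: what does the method that made the geometries give for the barrier? The barrier in electronic energy above the separated molecules at B3LYP-D3(BJ)/def2-SVP in the gas phase for the trifluoromethoxy member, 9.0 kcal/mol, is lower than that for the methoxy member, 11.2 kcal/mol.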